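`C1CC1[N+:2](=[CH2:9])[O-:5].N#C[C:1]#[C:7]C#N>>N#C[C:1]1=[C:7](C#N)[O:5][N:2](C2CC2)[CH2:9]1`

`CC(C)(C)[N+:2](=[CH2:9])[O-:5].N#C[C:1]#[C:7]C#N>>CC(C)(C)[N:2]1[CH2:9][C:1](C#N)=[C:7](C#N)[O:5]1`

Read from left to right, both reactions drawn here are of one class: each is a 1,3-dipolar cycloaddition of a nitrone to an alkyne.

One change between the two drawings: the group on N2 is cyclopropyl in the cyclopropyl member and tert-butyl in the tert-butyl member. Everything else is identical. In the cyclopropyl member, a carbon of the three-membered ring is joined to N2; in the tert-butyl member, it's a quaternary carbon carrying three methyl groups. Each nitrone is the three-atom unit C9, N2, O5: C9 is a methylene end double-bonded to N2, N2 carries the formal plus charge, and O5 carries the formal minus charge. The partner in both members is the same alkyne, with C1 triple-bonded to C7 and a cyano group on each of those two carbons. Two bonds form: C9-C1 and O5-C7. C9-N2 drops to a single bond, and C1-C7 drops to a double bond. No bond breaks as drawn. The changed group sits on N2, an atom that gains no new bond; its neighbours C9 and O5 each gain one. The products are neutral five-membered rings, running O5, N2, C9, C1, C7, with the ring double bond between C1 and C7, a cyano group on each of those carbons, and the changed group on N2.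

The geometries come from B3LYP-D3(BJ)/def2-SVP for both levels; which barrier is the lower is said only for gaps over 1.0 kcal/mol; the numbers compared are electronic energies in the gas phase; both members' barriers are counted from the separated molecules.

At M06-2X/def2-TZVP the barrier is 5.9 kcal/mol for the cyclopropyl member and 4.1 kcal/mol for the tert-butyl member; between the two lies a gap of 1.8 kcal/mol, the tert-butyl member being the lower.

For the cyclopropyl member the barrier at ωB97M-V/def2-TZVP is 4.6 kcal/mol, for the tert-butyl member it is 2.8 kcal/mol; the gap is 1.8 kcal/mol, and the lower barrier is the tert-butyl member's.

With the change of level the cyclopropyl member's barrier moves by -1.3 kcal/mol and the tert-butyl member's by -1.3 kcal/mol; the gap, the tert-butyl member's barrier less the cyclopropyl member's, stays at -1.8 kcal/mol: unchanged to the tenth.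

Across 292 counted pairs of 296 reactions in this class, barriers move by 1.2 kcal/mol in the median, gaps by 0.2 kcal/mol, each taken without its sign; in eight of ten pairs the gap moves by 0.3 kcal/mol at most; counted over the 196 pairs whose gap is called at M06-2X/def2-TZVP: the same order at ωB97M-V/def2-TZVP in 182, the other order in none, too close to call in 14; this pair is among those counted.

Turning to a further pair of the class, carry the gap over from M06-2X/def2-TZVP to ωB97M-V/def2-TZVP unchanged and allow 0.3 kcal/mol, which covers eight cases of ten; against a gap's 0.2 kcal/mol, a barrier's own median move is 1.2 kcal/mol: twice as much or more; these numbers are on the change of level alone, not on how true either level is.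

For this pair the gap's move is 0.0 kcal/mol: within the 0.3 kcal/mol that covers eight cases of ten; and the order stands: the lower barrier is the tert-butyl member's at M06-2X/def2-TZVP and at ωB97M-V/def2-TZVP.

How often such an estimate holds was counted on some computed cases of the class; for further cases it may hold less often.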